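Exam question: trace this single step from its drawn structures to its energy.

What does the transition state of this step look like, and what does reaching it cost?

The reaction as drawn is `O=C(C(F)(F)F)[C:1]#[N+:3][S-:9].Fc1cccc([CH:2]=[O:5])c1>>O=C(C(F)(F)F)[C:1]1=[N:3][S:9][O:5][C@H:2]1c1cccc(F)c1`.

The step drawn here, read from left to right, is a 1,3-dipolar cycloaddition of a nitrile sulfide to a carbonyl group. This way round is one of two ways in which these two partners could add; calculation alone does not settle which way such partners take in an experiment. Partner A is `O=C([C:1]#[N+:3][S-:9])C(F)(F)F`, which bears C1, N3 and S9, and partner B is `[O:5]=[CH:2]c1cccc(F)c1`, which bears C2 and O5.

Start with the atoms that change. C1 carries a carbonyl group, which in turn bears a trifluoromethyl group. C2 is the aldehyde carbon and carries a hydrogen and a fluorinated phenyl ring. Two bonds form: C1-C2 and S9-O5. The product holds a five-membered ring. Nothing breaks outright: C2-O5 drops to a single bond, and C1-N3, drawn triple on the left, is drawn double in the product. Three questions are open. What is the shape of the saddle point, which way does charge move, and how high is the climb?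

Take the geometry of the new bonds. The optimised structure has 1.94 Å for C1-C2 and 2.43 Å for S9-O5 at the transition state. In the finished ring, the calculation has C1-C2 measuring 1.54 Å at the product end of the path and S9-O5 measuring 1.71 Å.

How far has each new bond come? Charges are IAO charges and bond orders are Wiberg bond orders in the IAO basis, at B3LYP-D3(BJ)/def2-SVP. The forming bonds show C1-C2 with a bond order of 0.45 at the transition state and S9-O5 with a bond order of 0.28. C1-C2 has covered 47% of the way to its product bond order, and S9-O5 has covered 33% of the way to its product bond order. On average the two forming bonds stand at 40% of their change in bond order, with a synchronicity of 0.83 at the transition state. Among the bonds drawn as multiple, the same structure has C1-N3 with a bond order of 1.91 at the transition state and C2-O5 with a bond order of 1.49. Where on the path does this point lie? This is a central transition state. The path runs in one stage.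

Which way has charge moved between the two molecules? Partner A has given up 0.15 e of charge at the transition state, and partner B has taken up 0.15 e of charge at the transition state.

Now the energy. Here the level is M06-2X/def2-TZVP//B3LYP-D3(BJ)/def2-SVP in the gas phase, energies are told in electronic energy with zero-point energy and a barrier is measured from the separated molecules, save where something else is named. The climb comes out as a 16.4 kcal/mol barrier in electronic energy with zero-point energy above the separated molecules at M06-2X/def2-TZVP//B3LYP-D3(BJ)/def2-SVP in the gas phase.

What does it cost to bend each partner into shape, and what comes back from their contact? The 23.1 kcal/mol of electronic energy to distort partner A, the 9.4 kcal/mol of electronic energy to distort partner B and the electronic interaction energy of -22.3 kcal/mol between them add up to the barrier of 10.2 kcal/mol in electronic energy above the separated molecules at B3LYP-D3(BJ)/def2-SVP in the gas phase.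

Where does the step end? The ring closes with a reaction energy that comes to -24.0 kcal/mol in electronic energy with zero-point energy between the separate, relaxed molecules of the two sides at M06-2X/def2-TZVP//B3LYP-D3(BJ)/def2-SVP in the gas phase.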